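`Clc1cc[n:2]cc1.FC(F)(F)[C:3](=[O:7])[O:6][OH:9]`

Four bonds have to change in this drawing, N2-O9, O9-O6, O9-H9 and H9-O7: `Clc1cc[n:2]cc1.FC(F)(F)[C:3](=[O:7])[O:6][OH:9]>>Clc1cc[n+:2]([O-:9])cc1.FC(F)(F)[C:3]([OH:7])=[O:6]`. The step drawn here, read from left to right, is an oxidation of a pyridine at nitrogen to its N-oxide by a peracid. The left-hand molecule is a chloropyridine, a six-membered ring of five carbons and one nitrogen, with the chlorine on the carbon opposite the nitrogen. N2 is that ring nitrogen: as drawn, it has two ring carbons as neighbours, no hydrogen and no formal charge. The peracid is trifluoroperacetic acid. Its C3 bears the trifluoromethyl group, a double bond to O7 and a single bond to O6; O6 is joined to O9, and O9 carries H9. N2-O9 forms and O9-O6 breaks, and O9 passes from O6 to N2. O9-H9 breaks and H9-O7 forms, and H9 passes from O9 to O7, the oxygen drawn with the double bond on the peracid. In the same step O6-C3 rises to a double bond and C3-O7 drops to a single bond. The first product has a formal plus charge on N2 and a formal minus charge on O9, and N2 is the one neighbour of O9. The second product is trifluoroacetic acid, with the former H9 on O7. Nothing was optimised in a solvent model: the gas-phase geometries are kept, and the energy in such a model is computed on them as they are; all barriers rest on electronic energies from B3LYP-D3(BJ)/def2-SVP; as its zero a barrier has the separated molecules. This step's barrier stands at 5.2 kcal/mol in the gas phase and at 2.4 kcal/mol in a conductor-like polarizable continuum model of toluene, a shift of -2.8 kcal/mol with the change of medium. Across the 57 steps counted in this class, eight of ten shifts lie from -2.8 kcal/mol to -1.7 kcal/mol, around a median of -2.4 kcal/mol; this step belongs to those counted and lies at the lower edge of that span. For a further step that belongs to this class, take 2.4 kcal/mol off the value in the gas phase, and the result estimates that step's barrier in the conductor-like model of toluene, plus or minus 0.7 kcal/mol, the span's greatest distance from the median; the margin is on the shift alone, not on how true the continuum model is. On the present step 5.2 kcal/mol less 2.4 kcal/mol comes out at 2.8 kcal/mol; in the conductor-like model of toluene the calculation finds 2.4 kcal/mol; the gap, 0.4 kcal/mol, lies inside the margin; had nothing been taken off, 2.8 kcal/mol would lie between the two.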